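The forecaster thought of a ring closure as soon as it saw the two structures. A four-carbon chain with two double bonds meets one double bond of a six-membered ring that carries two carbonyl groups. I write the pair down. Partner A is `[CH2:4]=[CH:9]/[CH:5]=[CH:7]/Cl`, which bears C4, C5, C7 and C9, and partner B is `O=C1C=CC(=O)[C:1](F)=[CH:6]1`, which bears C1 and C6. The whole step is `Cl/[CH:7]=[CH:5]/[CH:9]=[CH2:4].O=C1C=CC(=O)[CH:6]=[C:1]1F>>O=C1C=CC(=O)[C@@H:6]2[CH2:4][CH:9]=[CH:5][C@H:7](Cl)[C@:1]12F`.

I read the drawing before anything else. Chlorine sits on C7. Fluorine sits on C1. C4 is an unsubstituted methylene end. C6 carries a hydrogen. Two bonds form: C4-C6 forms and C7-C1 forms. C9-C5 rises to a double bond. C4-C9 drops to a single bond, C5-C7 drops to a single bond, and C6-C1 drops to a single bond.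

Now the forecaster's reasoning, kept brief. The forecaster reasoned that chlorine on C7 would leave C4 as the more reactive end of the chain. It reasoned that C1 would be the harder carbon to reach, since it becomes quaternary in the product. It thought that C6 would be the more electrophilic carbon of the pair. The forecaster concluded that C4-C6 should be the shorter of the two contacts at the saddle point, and that C7-C1 should be the longer one.

On the barrier, the forecaster argued that the ring with its fluorine should be a strong partner. It thought the chloro-substituted chain would bring no activation of its own. It expected the electronic cost to be small, and it expected a further cost in free energy from joining two molecules into one. The forecaster judged that long forming bonds and a release of energy should place the transition state early.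

I turn to the geometry. The reacting atoms form a ring of six atoms, endo. For the unsubstituted end, the optimised saddle point has C4-C6 at 2.00 Å at the transition state. The forecast of 2.18 Å for C4-C6 is 0.18 Å longer than the calculated value. At the halogen-bearing end I find C7-C1 at 2.51 Å. On this second distance, the forecast of 2.48 Å for C7-C1 is 0.03 Å shorter than the calculated value and counts as a hit.

How far have the bonds come? I need a convention: charges are IAO charges and bond orders are Wiberg bond orders in the IAO basis, at B3LYP-D3(BJ)/def2-SVP. By that measure C4-C6 has made 48% of its change in bond order at the transition state, and C7-C1 has made 22% of its change in bond order. I commit to the average as well: the two forming bonds have made 35% of their change in bond order on average. As for the position on the path, the blind forecast that the transition state would be early holds: this is an early transition state.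

Next the energy. The convention again: the level is PBE0-D3(BJ)/def2-TZVP//B3LYP-D3(BJ)/def2-SVP in the gas phase and the energies are given in free energy (harmonic, 1 atm), unless something else is named; a barrier is counted from the separated molecules. I take the electronic part apart. The 20.3 kcal/mol of electronic energy to distort partner A, the 11.8 kcal/mol of electronic energy to distort partner B and the electronic interaction energy of -23.7 kcal/mol between them add up to the barrier of 8.4 kcal/mol in electronic energy above the separated molecules at B3LYP-D3(BJ)/def2-SVP in the gas phase.

What is left is the climb in free energy. The calculation arrives at a barrier in free energy (harmonic, 1 atm) above the separated molecules at PBE0-D3(BJ)/def2-TZVP//B3LYP-D3(BJ)/def2-SVP in the gas phase that comes to 25.0 kcal/mol. The blind forecast of 26.0 kcal/mol for the barrier in free energy (harmonic, 1 atm) above the separated molecules at PBE0-D3(BJ)/def2-TZVP//B3LYP-D3(BJ)/def2-SVP in the gas phase lies 1.0 kcal/mol over the calculated value and counts as a hit.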